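What actually changes between the two sides of this step, atom by atom?

In the reaction as drawn, `CO[C:1](=[O:4])[N-:6][N+:9]#[C:8]c1ncco1>>CO[c:1]1[o:4][c:8](-c2ncco2)[n:9][n:6]1`, a methoxycarbonyl group sits on N6 and an oxazole ring sits on C8.

The step drawn here, read from left to right, is a ring closure of an N-acyl nitrile imine to a 1,3,4-oxadiazole.

The ring closes through the carbonyl oxygen of the alkoxycarbonyl group on nitrogen, not through that group's alkoxy oxygen.

Take the left side first. It is one open-chain molecule with two formal charges, minus on N6 and plus on N9. The carbonyl carbon C1 carries the methoxy group, is double-bonded to O4 and singly bonded to N6, while C8 is triply bonded to N9. O4 and C8 are the two ends of a chain of five atoms, with C1, N6 and N9 lying between them.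

The right side is also one molecule, with no formal charge on any atom: a five-membered ring holding one oxygen, two nitrogens and two carbons. The new bond is C8-O4, and it closes that ring by joining the two ends of the chain. No bond drawn on the left is gone from the right. The drawn orders of other bonds differ between the two sides. C1-O4 drops to a single bond. C8-N9 drops from a triple bond to a double bond. N6-C1 rises to a double bond.

For both reaction energies the reactant side's energy is taken off the product side's: a difference between the reactant and the product, each at its lowest located minimum; a single level serves throughout, B3LYP-D3(BJ)/def2-SVP in the gas phase, for geometries and harmonic frequencies too; the class is one in which one molecule becomes another.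

This step has an electronic reaction energy of -22.5 kcal/mol; with zero-point energy it stands at -21.0 kcal/mol: a correction of +1.5 kcal/mol.

Zero-point energy is what vibrations hold even at absolute zero; the number of molecules stays the same, so no free motion is traded for vibration: the correction comes from vibrations that have grown stiffer or softer.

Over all 14,077 computed steps in which one molecule becomes another, whatever their class, none larger than 26 non-hydrogen atoms, around a median of 0.0 kcal/mol, four in five of the corrections lie from -0.9 kcal/mol to +1.8 kcal/mol; so a step of no known class is estimated by its electronic reaction energy unchanged, with 1.8 kcal/mol as the margin.

In this one class 134 steps are counted: median correction +1.6 kcal/mol, four fifths of them between +1.5 kcal/mol and +1.9 kcal/mol; the step told here stands at the lower end of that range.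

The reaction energy with zero-point energy of a further step of this class is estimated by its electronic reaction energy plus 1.6 kcal/mol, the margin being 0.3 kcal/mol (how far that range reaches from its median); a margin here is on the correction alone, not on the reaction energy's own accuracy.

Here the rule by the count of molecules leaves -22.5 kcal/mol as it stands, and the calculation gives -21.0 kcal/mol: a gap of 1.5 kcal/mol, inside that rule's margin of 1.8 kcal/mol.

The class's rule, worked likewise: -22.5 kcal/mol plus 1.6 kcal/mol gives -20.9 kcal/mol, 0.1 kcal/mol from the computed -21.0 kcal/mol, inside the class's margin of 0.3 kcal/mol; here the class's rule comes nearer. This step's electronic reaction energy is better taken from ωB97M-V/def2-TZVP, which on the same geometries gives -33.1 kcal/mol.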